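On the left of `CC(=O)[CH:4]=[N+:8]=[N-:3].C/[N:5]=[CH:1]/CC(F)F>>CC(=O)[C@H:4]1[N:8]=[N:3][N:5](C)[C@H:1]1CC(F)F` an acetyl group sits on C4, a methyl group sits on N5, and a methylene carrying a difluoromethyl end sits on C1. The step drawn here, read from left to right, is a 1,3-dipolar cycloaddition of a diazo compound to an imine. In the diazo compound `CC(=O)[CH:4]=[N+:8]=[N-:3]`, C4 is the carbon next to the carbonyl group, and it is joined to the two-nitrogen chain of N8 and N3. That chain is drawn with a formal plus charge on N8 and a formal minus charge on the end nitrogen, N3. The imine `C/[N:5]=[CH:1]/CC(F)F` has its double bond between C1 and N5. The right side holds one molecule, `CC(=O)[C@H:4]1[N:8]=[N:3][N:5](C)[C@H:1]1CC(F)F`, drawn with no formal charges. Two bonds are new there: C4-C1 forms between the diazo carbon and the imine carbon, and N3-N5 forms between the end nitrogen of the chain and the imine nitrogen. The new ring has five atoms and runs C4, N8, N3, N5, C1. No bond breaks outright in the drawing. C4-N8 drops to a single bond, and C1-N5 drops to a single bond. On the product side, C4 and C1 are both drawn as stereocentres, each with a defined configuration.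

The level is B3LYP-D3(BJ)/def2-SVP in the gas phase, for geometries and harmonic frequencies too; the two reaction energies told here are taken between the separate, relaxed molecules of the two sides, as the product side's energy less the reactant side's; throughout this class two molecules become one; 298.15 K, every species an ideal gas at 1 atm. This step's reaction energy: -18.7 kcal/mol in electronic energy, 0.9 kcal/mol in free energy; the correction is +19.6 kcal/mol. +16.0 kcal/mol is the entropy term by itself: two freely moving molecules have become one, which trades translation and rotation for vibration; the remaining +3.6 kcal/mol of the correction comes from zero-point energy and thermal enthalpy. Whatever the class, over 22,021 computed steps in which two molecules become one, the largest with 28 non-hydrogen atoms, the corrections have their median at +18.1 kcal/mol; +16.1 kcal/mol to +19.7 kcal/mol holds four in five; a step of an unknown class can go by this: add 18.1 kcal/mol to its electronic reaction energy, give or take 2.0 kcal/mol. That margin comes from the classes counted, most of them cycloadditions, and does not hold for every class: many steps that join two molecules add only about 15 kcal/mol. In this one class 68 steps are counted: median correction +18.6 kcal/mol, four fifths of them between +17.5 kcal/mol and +19.5 kcal/mol; this step lies over that range. The finer rule puts the reaction energy in free energy of a further step of the class at its electronic reaction energy plus 18.6 kcal/mol, margin 1.1 kcal/mol, that range's farthest reach from its median; both margins are on the correction between the two kinds of energy, neither on the level's own error. The coarser rule, worked on this step, gives -0.6 kcal/mol where the calculation has 0.9 kcal/mol: 1.5 kcal/mol apart, inside the coarser rule's margin of 2.0 kcal/mol. Worked with the class's median, -18.7 kcal/mol plus 18.6 kcal/mol comes to -0.1 kcal/mol, 1.0 kcal/mol from the computed 0.9 kcal/mol, inside the class's margin of 1.1 kcal/mol; the nearer estimate is the class's; a step beyond the end of the class's range that lies nearer the median can still lie inside the class's margin, which is that range's longer side.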